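The methyl member: `C/[N:3]=[N+:8](\C)[N-:1]C.C/[CH:9]=[CH:5]\C>>C[N:3]1[N:8](C)[N:1](C)[C@@H:5](C)[C@H:9]1C`

The trifluoroacetyl member: `C/[N:3]=[N+:8](\C)[N-:1]C(=O)C(F)(F)F.C/[CH:9]=[CH:5]\C>>C[N:3]1[N:8](C)[N:1](C(=O)C(F)(F)F)[C@@H:5](C)[C@H:9]1C`

As drawn, from left to right, either reaction is a 1,3-dipolar cycloaddition of an azimine to an alkene.

Both reactions share the same alkene and the same chain of three nitrogen atoms. The alkene is a butene with one methyl group on C9 and one on C5, the two drawn cis across the C9-C5 double bond. In the azimine, N8 is the middle atom of the chain: it carries a methyl group and the formal positive charge. N3 is one end of the chain, carries a methyl group and is joined to N8 by a double bond. N1 is the other end, is joined to N8 by a single bond and carries the formal negative charge.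

Two bonds form in each reaction: N3-C9 and N1-C5. No bond breaks as drawn. N3-N8 drops to a single bond, and C9-C5 drops to a single bond.

The one group that differs stands on N1, which is itself one of the two atoms where a new bond forms. In the methyl member, N1 bears a methyl group. In the trifluoroacetyl member, N1 bears a carbonyl carbon that in turn carries a trifluoromethyl group.

Each product is a neutral saturated ring of five atoms, made up of N3, N8, N1, C5 and C9. All five ring atoms keep their substituents, and the two products differ solely in the group on N1.

No structure is optimised anew for either level: the geometries are those of B3LYP-D3(BJ)/def2-SVP; either member's barrier starts from the separated molecules; no lower barrier is named where the two lie within 1.0 kcal/mol; the kind of energy and the medium stay the same throughout: electronic energy, in the gas phase.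

The barriers at B3LYP-D3(BJ)/def2-SVP are 20.2 kcal/mol for the methyl member and 4.4 kcal/mol for the trifluoroacetyl member: the two lie 15.8 kcal/mol apart, and the trifluoroacetyl member has the lower barrier.

At B3LYP-D3(BJ)/def2-TZVP, the methyl member has a barrier of 23.8 kcal/mol and the trifluoroacetyl member one of 11.1 kcal/mol; the trifluoroacetyl member's is the lower by 12.7 kcal/mol.

From B3LYP-D3(BJ)/def2-SVP to B3LYP-D3(BJ)/def2-TZVP the methyl member's barrier moves by +3.6 kcal/mol and the trifluoroacetyl member's by +6.7 kcal/mol; the gap, the trifluoroacetyl member's barrier less the methyl member's, goes from -15.8 kcal/mol to -12.7 kcal/mol: a move of 3.1 kcal/mol.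

Among 189 counted pairs that 162 reactions of the class form, barriers move by 6.3 kcal/mol in the median, gaps by 0.7 kcal/mol, each taken without its sign; in eight of ten pairs the gap moves by 1.3 kcal/mol at most; where the gap is called at B3LYP-D3(BJ)/def2-SVP, in 117 pairs, the order holds at B3LYP-D3(BJ)/def2-TZVP in 86, turns in none and is too close to call in 31; the count takes in this pair too.

As for a further pair of this class, the gap at B3LYP-D3(BJ)/def2-SVP carries over to B3LYP-D3(BJ)/def2-TZVP as it is, within 1.3 kcal/mol in eight cases of ten; against a gap's 0.7 kcal/mol, a barrier's own median move is 6.3 kcal/mol: twice as much or more; these numbers are on the change of level alone, not on how true either level is.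

This pair's own move of the gap, 3.1 kcal/mol, lies beyond the 1.3 kcal/mol that covers eight cases of ten; the trifluoroacetyl member has the lower barrier at B3LYP-D3(BJ)/def2-SVP and at B3LYP-D3(BJ)/def2-TZVP alike: the order holds.

How often such an estimate holds was counted on some computed cases of the class; for further cases it may hold less often.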